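How high is the barrier of the step `C=C[O-:2].COC[C:3](=[CH2:6])[C:8](=O)OC>>C=C[O:2][CH2:6]/[C:3](COC)=[C:8](/[O-])OC`, and how does that number depend on the kind of energy and on the point from which it is counted?

The structures come first. In the anion the negative charge sits on O2, and O2 is attached to a vinyl group. In the acceptor C6 is a terminal methylene end, double-bonded to C3. C3 carries a methoxymethyl arm and also the methyl ester group, joined through its carbonyl carbon C8. The drawing asks for one new bond: O2-C6 forms, C6-C3 drops to a single bond, C3-C8 rises to a double bond, and the carbonyl bond drops to a single bond, which leaves the negative charge on the oxygen at C8. The step drawn here, read from left to right, is a conjugate addition to an unsaturated carbonyl compound.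

From these structures one would expect a barrier above that of a carbon-carbon addition of a strong carbanion. The forecaster reasoned that the oxygen of the anion should be a poor nucleophile. It judged that the substituted acceptor would be somewhat reluctant. The forecaster argued that the unsubstituted end C6 would keep the barrier from being high. For the whole step, one would expect a new carbon-oxygen sigma bond in place of a pi bond to favour the adduct. It thought that the charge would pass between two anions of comparable stability. The forecaster concluded that the step should run downhill.

Now the calculation. Unless something else is named, an energy here is an electronic energy at ωB97M-V/def2-TZVP on geometries from B3LYP-D3(BJ)/ma-def2-SVP (with p functions on hydrogen) in a conductor-like polarizable continuum model of dimethyl sulfoxide, and a barrier is counted from the separated molecules; the geometries were optimised in that medium too. The calculation finds a barrier in electronic energy above the separated molecules at ωB97M-V/def2-TZVP//B3LYP-D3(BJ)/ma-def2-SVP (with p functions on hydrogen) in a conductor-like polarizable continuum model of dimethyl sulfoxide that comes to 4.4 kcal/mol. The blind forecast of 12.0 kcal/mol for the barrier in electronic energy above the separated molecules at ωB97M-V/def2-TZVP//B3LYP-D3(BJ)/ma-def2-SVP (with p functions on hydrogen) in a conductor-like polarizable continuum model of dimethyl sulfoxide came out 7.6 kcal/mol too high.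

The same saddle point can be quoted in several further kinds of energy, and each kind has its own number. Zero-point energy comes in next, and with it the step shows a barrier in electronic energy with zero-point energy above the separated molecules at ωB97M-V/def2-TZVP//B3LYP-D3(BJ)/ma-def2-SVP (with p functions on hydrogen) in a conductor-like polarizable continuum model of dimethyl sulfoxide that comes to 6.0 kcal/mol. Enthalpy gives a barrier in enthalpy above the separated molecules at ωB97M-V/def2-TZVP//B3LYP-D3(BJ)/ma-def2-SVP (with p functions on hydrogen) in a conductor-like polarizable continuum model of dimethyl sulfoxide that comes to 5.6 kcal/mol. Passing to free energy, the step reaches a barrier in free energy (harmonic, 1 atm) above the separated molecules at ωB97M-V/def2-TZVP//B3LYP-D3(BJ)/ma-def2-SVP (with p functions on hydrogen) in a conductor-like polarizable continuum model of dimethyl sulfoxide that comes to 17.6 kcal/mol. The treatment of low modes after Grimme gives each vibration an entropy between that of a harmonic oscillator and that of a free rotor, the closer to the rotor the softer the vibration, while zero-point energy and enthalpy stay harmonic. With that treatment the step has a barrier in free energy (low modes after Grimme, 1 atm) above the separated molecules at ωB97M-V/def2-TZVP//B3LYP-D3(BJ)/ma-def2-SVP (with p functions on hydrogen) in a conductor-like polarizable continuum model of dimethyl sulfoxide that comes to 18.4 kcal/mol. The standard state is the remaining choice on this line. For the harmonic treatment the other standard state brings a barrier in free energy (harmonic, 1 M) above the separated molecules at ωB97M-V/def2-TZVP//B3LYP-D3(BJ)/ma-def2-SVP (with p functions on hydrogen) in a conductor-like polarizable continuum model of dimethyl sulfoxide that comes to 15.7 kcal/mol. For the low-mode treatment it brings a barrier in free energy (low modes after Grimme, 1 M) above the separated molecules at ωB97M-V/def2-TZVP//B3LYP-D3(BJ)/ma-def2-SVP (with p functions on hydrogen) in a conductor-like polarizable continuum model of dimethyl sulfoxide that comes to 16.5 kcal/mol.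

All of these numbers start from the separated molecules. The count can start elsewhere too. Taken from that other zero, the step shows a barrier in electronic energy above the complex of the two partners at ωB97M-V/def2-TZVP//B3LYP-D3(BJ)/ma-def2-SVP (with p functions on hydrogen) in a conductor-like polarizable continuum model of dimethyl sulfoxide that comes to 6.0 kcal/mol. The same zero serves for a barrier in free energy (harmonic, 1 atm) above the complex of the two partners at ωB97M-V/def2-TZVP//B3LYP-D3(BJ)/ma-def2-SVP (with p functions on hydrogen) in a conductor-like polarizable continuum model of dimethyl sulfoxide that comes to 10.0 kcal/mol. The low-mode treatment on this zero brings a barrier in free energy (low modes after Grimme, 1 atm) above the complex of the two partners at ωB97M-V/def2-TZVP//B3LYP-D3(BJ)/ma-def2-SVP (with p functions on hydrogen) in a conductor-like polarizable continuum model of dimethyl sulfoxide that comes to 8.4 kcal/mol. How far apart do the two zeros lie? Counted from the complex of the two partners the barrier in electronic energy at B3LYP-D3(BJ)/ma-def2-SVP (with p functions on hydrogen) in a conductor-like polarizable continuum model of dimethyl sulfoxide is 1.3 kcal/mol higher than counted from the separated molecules. One caution: in a basis of this size each partner borrows the other's basis functions once the two are close, which lowers the complex and the transition state by a few kcal/mol against the separated molecules (basis-set superposition).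

Where does the step lead? The path ends with a reaction energy in electronic energy between the minima at the two ends of the path at ωB97M-V/def2-TZVP//B3LYP-D3(BJ)/ma-def2-SVP (with p functions on hydrogen) in a conductor-like polarizable continuum model of dimethyl sulfoxide that comes to 0.3 kcal/mol. The same pair of minima also has a reaction energy in electronic energy between the minima at the two ends of the path at B3LYP-D3(BJ)/ma-def2-SVP (with p functions on hydrogen) in a conductor-like polarizable continuum model of dimethyl sulfoxide that comes to 2.3 kcal/mol. The two sides show a reaction energy in electronic energy between the separate, relaxed molecules of the two sides at ωB97M-V/def2-TZVP//B3LYP-D3(BJ)/ma-def2-SVP (with p functions on hydrogen) in a conductor-like polarizable continuum model of dimethyl sulfoxide that comes to -2.5 kcal/mol. The blind forecast of -8.0 kcal/mol for the reaction energy in electronic energy between the separate, relaxed molecules of the two sides at ωB97M-V/def2-TZVP//B3LYP-D3(BJ)/ma-def2-SVP (with p functions on hydrogen) in a conductor-like polarizable continuum model of dimethyl sulfoxide came out 5.5 kcal/mol too low.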